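`c1csc([C:3]#[N+:1][O-:4])c1.CS[C:6]#[CH:7]`

Note to self: keep straight which barrier is which for this step. Start with the drawing. C3 carries the thiophene ring and is triple-bonded to N1. N1 bears the positive charge and O4, attached to N1, bears the negative one. On the other partner, C6 carries the methylthio group through its sulfur, C7 carries a hydrogen, and a triple bond joins C6 and C7.

The reaction as drawn: `c1csc([C:3]#[N+:1][O-:4])c1.CS[C:6]#[CH:7]>>CS[c:6]1[o:4][n:1][c:3](-c2cccs2)[cH:7]1`

As drawn, from left to right, this step is a 1,3-dipolar cycloaddition of a nitrile oxide to an alkyne.

Two bonds form, C3-C7 and O4-C6, and a five-membered ring closes. The thiophene ring stays on C3 and the methylthio group stays on C6.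

How high is the saddle point between these two ends? Is "the barrier" one number here, and what does each choice of energy and level do to it?

Here the level is ωB97M-V/def2-TZVP//B3LYP-D3(BJ)/def2-SVP in the gas phase, energies are told in electronic energy and a barrier is measured from the separated molecules, save where something else is named. The saddle point stands at a barrier of 14.8 kcal/mol at ωB97M-V/def2-TZVP//B3LYP-D3(BJ)/def2-SVP in the gas phase, in electronic energy, above the separated molecules.

Now walk through the kinds of energy. With zero-point energy included, the calculation arrives at a barrier of 15.0 kcal/mol at ωB97M-V/def2-TZVP//B3LYP-D3(BJ)/def2-SVP in the gas phase, in electronic energy with zero-point energy, above the separated molecules. Enthalpy is next, with a barrier of 14.9 kcal/mol at ωB97M-V/def2-TZVP//B3LYP-D3(BJ)/def2-SVP in the gas phase, in enthalpy, above the separated molecules. Free energy comes after that, and here the same saddle point stands at a barrier of 26.4 kcal/mol at ωB97M-V/def2-TZVP//B3LYP-D3(BJ)/def2-SVP in the gas phase, in free energy (harmonic, 1 atm), above the separated molecules.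

The treatment of low modes after Grimme places each vibration's entropy between that of a harmonic oscillator and that of a free rotor, the softer the vibration the closer to the rotor, while zero-point energy and enthalpy stay harmonic. That treatment gives a barrier of 27.7 kcal/mol at ωB97M-V/def2-TZVP//B3LYP-D3(BJ)/def2-SVP in the gas phase, in free energy (low modes after Grimme, 1 atm), above the separated molecules.

The standard state is the last switch. Applied to the harmonic free energy, it gives a barrier of 24.5 kcal/mol at ωB97M-V/def2-TZVP//B3LYP-D3(BJ)/def2-SVP in the gas phase, in free energy (harmonic, 1 M), above the separated molecules. Applied to the low modes after Grimme, it gives a barrier of 25.9 kcal/mol at ωB97M-V/def2-TZVP//B3LYP-D3(BJ)/def2-SVP in the gas phase, in free energy (low modes after Grimme, 1 M), above the separated molecules.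

Next, keep the geometries and swap the level. On the geometries optimised at B3LYP-D3(BJ)/def2-SVP, the saddle point's and those of the minima on both sides, the barrier in electronic energy above the separated molecules in the gas phase comes to 9.0 kcal/mol at B3LYP-D3(BJ)/def2-SVP, 7.3 kcal/mol at B3LYP-D3(BJ)/6-31G(d), 11.4 kcal/mol at B3LYP-D3(BJ)/def2-TZVP, 17.1 kcal/mol at M06-2X/def2-TZVP and 14.8 kcal/mol at ωB97M-V/def2-TZVP.

Each of these can also be written as a shift against the geometry's own level. For the first one, going from B3LYP-D3(BJ)/def2-SVP to B3LYP-D3(BJ)/6-31G(d)//B3LYP-D3(BJ)/def2-SVP, in electronic energy in the gas phase, lowers the barrier, counted from the separated molecules, by 1.7 kcal/mol. For the second, going from B3LYP-D3(BJ)/def2-SVP to B3LYP-D3(BJ)/def2-TZVP//B3LYP-D3(BJ)/def2-SVP, in electronic energy in the gas phase, raises the barrier, counted from the separated molecules, by 2.4 kcal/mol. For the third, going from B3LYP-D3(BJ)/def2-SVP to M06-2X/def2-TZVP//B3LYP-D3(BJ)/def2-SVP, in electronic energy in the gas phase, raises the barrier, counted from the separated molecules, by 8.1 kcal/mol.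

Last, where the step leads. The geometry's own level gives a reaction energy of -72.8 kcal/mol at B3LYP-D3(BJ)/def2-SVP in the gas phase, in electronic energy, between the minima at the two ends of the path. The path ends at a reaction energy of -79.3 kcal/mol at ωB97M-V/def2-TZVP//B3LYP-D3(BJ)/def2-SVP in the gas phase, in electronic energy, between the minima at the two ends of the path.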